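`C[N+:5](=[CH2:7])[CH2-:1].C[C:3]#[C:9]C(F)F`

Bonds to make: C7-C3 and C1-C9. Neither exists on the left, and both are new single bonds in the ring on the right; nothing is drawn as broken outright. The whole step as drawn: `C[N+:5](=[CH2:7])[CH2-:1].C[C:3]#[C:9]C(F)F>>C[N:5]1[CH2:7][C:3](C)=[C:9](C(F)F)[CH2:1]1`. The step drawn here, read from left to right, is a 1,3-dipolar cycloaddition of an azomethine ylide to an alkyne.

Now the partners, one at a time, keeping the labels straight. In `C[N+:5](=[CH2:7])[CH2-:1]` N5 carries a methyl group and the formal positive charge, and it stands between two carbons. C7 is a methylene end joined to N5 by a double bond. C1 is a methylene end with the formal negative charge, joined to N5 by a single bond. In `C[C:3]#[C:9]C(F)F` C3 and C9 share the triple bond; C3 carries a methyl group and C9 the difluoromethyl group. Note the pairing: C7 goes to C3, the carbon with the methyl group, and C1 goes to C9, the carbon with the difluoromethyl group. Each new bond joins a methylene end to an alkyne carbon.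

On the right stands `C[N:5]1[CH2:7][C:3](C)=[C:9](C(F)F)[CH2:1]1`, a five-membered ring of N5, C7, C3, C9 and C1, with both formal charges gone. C7-N5 drops to a single bond. C3-C9 is drawn double there and triple on the left. N5, C3 and C9 all keep their substituents.

That is all the drawing gives me: what ends up joined to what. For the numbers, the conventions go down here once. The level is B3LYP-D3(BJ)/def2-SVP in the gas phase, the energies are given in electronic energy and a barrier is counted from the complex of the two partners, unless something else is named. The bond orders are of Wiberg's kind, in the IAO basis.

Look at the gaps C7-C3 and C1-C9, where the new bonds have to appear. 1% of the way along the stretch of the path in which the bonds change, the electronic energy at B3LYP-D3(BJ)/def2-SVP in the gas phase lies 1.5 kcal/mol above the complex of the two partners; C7-C3 measures 2.84 Å (bond order 0.07), C1-C9 measures 2.84 Å (0.06).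

Where does the transition state lie? The transition state is reached at 25% of the stretch of the path in which the bonds change.

How high is it? The climb comes to a 2.6 kcal/mol barrier in electronic energy above the complex of the two partners at B3LYP-D3(BJ)/def2-SVP in the gas phase. Beside it stands a 3.1 kcal/mol barrier in electronic energy above the complex of the two partners at ωB97M-V/def2-TZVP//B3LYP-D3(BJ)/def2-SVP in the gas phase.

How far have the two forming bonds come at the transition state? The two forming bonds have made 16% of their change in bond order at the transition state, on average: by that measure (under 40% early, over 60% late) it is early; where it lies on the way, in per cent of the stretch, is another measure. Along the path the bonds change in one stage.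

Back to C7-C3 and C1-C9, the ring bonds of the drawn right-hand side. 98% of the way along the stretch of the path in which the bonds change, the electronic energy at B3LYP-D3(BJ)/def2-SVP in the gas phase lies 59.1 kcal/mol below the complex of the two partners; C7-C3 measures 1.57 Å (bond order 0.96), C1-C9 measures 1.59 Å (0.94). At 98% of that stretch the path is not yet at its end: the energy there lies 20.5 kcal/mol above the minimum at the product end of the path. The calculation gives a reaction energy that comes to -79.6 kcal/mol in electronic energy between the minima at the two ends of the path at B3LYP-D3(BJ)/def2-SVP in the gas phase.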